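`Fc1ccccc1/[CH:1]=[S+:3]/[O-:5].FC(F)(F)[C:7]#[CH:9]`

What changes in this reaction when the group on C1 is a 2-fluorophenyl group in place of an isopropyl group?

That swap is the single change between the two structures. One molecule is `[O-:5]/[S+:3]=[CH:1]/c1ccccc1F`, with the 2-fluorophenyl group on C1; the other is `CC(C)/[CH:1]=[S+:3]/[O-:5]`, with the isopropyl group on C1. Each meets the same partner, `C#CC(F)(F)F`, and the step for the fluorinated case reads `Fc1ccccc1/[CH:1]=[S+:3]/[O-:5].FC(F)(F)[C:7]#[CH:9]>>Fc1ccccc1[C@H:1]1[S:3][O:5][CH:9]=[C:7]1C(F)(F)F`.

Let us read the structures with care. C1 is bonded to S3, and S3 is bonded to O5. The triple bond runs between C7 and C9, with the trifluoromethyl group on C7. Two bonds form, C1-C7 and O5-C9, and they close a ring of five atoms: C1, S3, O5, C9 and C7. C1-S3 drops to a single bond, and C7-C9 drops to a double bond. The varied group sits directly on C1, an atom that gains a bond in this step.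

Two questions are open. What does the change do to the barrier? And what does the transition state of each member look like?

Before any energy, one convention: unless something else is named, an energy here is an electronic energy at ωB97M-V/def2-TZVP on geometries from B3LYP-D3(BJ)/def2-SVP in the gas phase, and a barrier is counted from the separated molecules. In the calculation, the 2-fluorophenyl member has a 15.2 kcal/mol barrier in electronic energy above the separated molecules at ωB97M-V/def2-TZVP//B3LYP-D3(BJ)/def2-SVP in the gas phase for the 2-fluorophenyl member. The isopropyl member has a 16.2 kcal/mol barrier in electronic energy above the separated molecules at ωB97M-V/def2-TZVP//B3LYP-D3(BJ)/def2-SVP in the gas phase for the isopropyl member. Set side by side, the barrier in electronic energy above the separated molecules at ωB97M-V/def2-TZVP//B3LYP-D3(BJ)/def2-SVP in the gas phase of the 2-fluorophenyl member lies 1.1 kcal/mol below that of the isopropyl member.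

Now the transition states, where one more convention applies: by bond order is meant the Wiberg bond order in the IAO basis, by charge the IAO charge, at B3LYP-D3(BJ)/def2-SVP. Where on the path do they stand? The transition state is early in both members.

The varied group stands on C1. The bond to ask about next is C1-C7, and beside it O5-C9. How do these two compare within each member? At the transition state of the 2-fluorophenyl member, O5-C9 and C1-C7 are about equally far along. Turning to the isopropyl member, O5-C9 and C1-C7 are about equally far along at the transition state of the isopropyl member.

And member against member, what about the progress of each new bond and the charges on the reacting atoms? The two members are about the same in the share of its change in bond order that C1-C7 has made, the share of its change in bond order that O5-C9 has made, the charge on C1, the charge on O5, the charge on C7 and the charge on C9, all at the transition state.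

Where does each reaction end? The reaction energy in electronic energy between the separate, relaxed molecules of the two sides at ωB97M-V/def2-TZVP//B3LYP-D3(BJ)/def2-SVP in the gas phase for the 2-fluorophenyl member, -58.5 kcal/mol, is higher than that for the isopropyl member, -61.2 kcal/mol.

Finally, set the two barriers side by side again: the barrier in electronic energy above the separated molecules at B3LYP-D3(BJ)/def2-SVP in the gas phase for the isopropyl member, 5.0 kcal/mol, and that for the 2-fluorophenyl member, 4.9 kcal/mol, are about the same.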